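Which bonds have to change? In `CO[C:2]1=[N:1][C@H:5](c2cccc(C(F)(F)F)c2)[CH2:7]1>>CO[C:2](/[N:1]=[CH:5]/c1cccc(C(F)(F)F)c1)=[CH2:7]` the one bond that breaks is C7-C5. The drawing shows no new link between atoms that were apart. C7-C2 rises to a double bond. N1-C5 rises to a double bond. C2-N1 drops to a single bond. The left-hand structure holds a ring of four atoms. The methoxy group stands on C2, and the aryl ring with its trifluoromethyl group stands on C5.

The step drawn here, read from left to right, is a four-electron ring opening of a 1-azetine.

Now the height of the saddle point. Which number do I call the barrier? How far does it move from one kind of energy to the next? What happens when I keep the structures and change the level? And what happens when I change the surroundings?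

I fix the convention: barriers are counted from the reactant at its lowest located minimum; unless something else is named they are given in electronic energy, in the gas phase, at ωB97M-V/def2-TZVP//B3LYP-D3(BJ)/def2-SVP. From that zero, the climb comes out as a 34.4 kcal/mol barrier in electronic energy above the reactant at its lowest located minimum at ωB97M-V/def2-TZVP//B3LYP-D3(BJ)/def2-SVP in the gas phase. That is my starting point.

Next comes zero-point energy. With it I write down a 32.6 kcal/mol barrier in electronic energy with zero-point energy above the reactant at its lowest located minimum at ωB97M-V/def2-TZVP//B3LYP-D3(BJ)/def2-SVP in the gas phase. I also take the shift on the level of the geometry. Going from electronic energy to electronic energy with zero-point energy at B3LYP-D3(BJ)/def2-SVP in the gas phase lowers the barrier, counted from the reactant at its lowest located minimum, by 1.8 kcal/mol.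

Now enthalpy. The calculation places the saddle point at a 32.6 kcal/mol barrier in enthalpy above the reactant at its lowest located minimum at ωB97M-V/def2-TZVP//B3LYP-D3(BJ)/def2-SVP in the gas phase. The matching shift is this clause: going from electronic energy to enthalpy at B3LYP-D3(BJ)/def2-SVP in the gas phase lowers the barrier, counted from the reactant at its lowest located minimum, by 1.8 kcal/mol.

On to free energy. I have a 33.3 kcal/mol barrier in free energy (harmonic, 1 atm) above the reactant at its lowest located minimum at ωB97M-V/def2-TZVP//B3LYP-D3(BJ)/def2-SVP in the gas phase. Again I note the shift. Going from electronic energy to free energy (harmonic, 1 atm) at B3LYP-D3(BJ)/def2-SVP in the gas phase lowers the barrier, counted from the reactant at its lowest located minimum, by 1.1 kcal/mol.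

The soft vibrations come next. The treatment of low modes after Grimme gives each vibration an entropy between that of a harmonic oscillator and that of a free rotor, nearer the rotor the softer the vibration, while zero-point energy and enthalpy stay harmonic. Treated this way, the step has a 32.9 kcal/mol barrier in free energy (low modes after Grimme, 1 atm) above the reactant at its lowest located minimum at ωB97M-V/def2-TZVP//B3LYP-D3(BJ)/def2-SVP in the gas phase. Going from electronic energy to free energy (low modes after Grimme, 1 atm) at B3LYP-D3(BJ)/def2-SVP in the gas phase lowers the barrier, counted from the reactant at its lowest located minimum, by 1.5 kcal/mol.

I change the standard state now. The harmonic treatment gives a 33.3 kcal/mol barrier in free energy (harmonic, 1 M) above the reactant at its lowest located minimum at ωB97M-V/def2-TZVP//B3LYP-D3(BJ)/def2-SVP in the gas phase. The Grimme treatment gives a 32.9 kcal/mol barrier in free energy (low modes after Grimme, 1 M) above the reactant at its lowest located minimum at ωB97M-V/def2-TZVP//B3LYP-D3(BJ)/def2-SVP in the gas phase.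

Next I hold the geometries and change the level. Keeping the structures of the saddle point and of the minima on both sides as B3LYP-D3(BJ)/def2-SVP gave them, the barrier in electronic energy above the reactant at its lowest located minimum in the gas phase is 29.1 kcal/mol at B3LYP-D3(BJ)/def2-SVP, 33.9 kcal/mol at M06-2X/6-311+G(d,p), 35.1 kcal/mol at ωB97X-D/def2-TZVP and 34.4 kcal/mol at ωB97M-V/def2-TZVP. I take the shifts one at a time. Set against B3LYP-D3(BJ)/def2-SVP, M06-2X/6-311+G(d,p)//B3LYP-D3(BJ)/def2-SVP raises the barrier, counted from the reactant at its lowest located minimum, by 4.8 kcal/mol, both in electronic energy in the gas phase. Then the other range-separated functional. Set against B3LYP-D3(BJ)/def2-SVP, ωB97X-D/def2-TZVP//B3LYP-D3(BJ)/def2-SVP raises the barrier, counted from the reactant at its lowest located minimum, by 5.9 kcal/mol, both in electronic energy in the gas phase.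

Last, the surroundings. I go through the continuum models in turn. Going from the gas phase to a conductor-like polarizable continuum model of toluene at B3LYP-D3(BJ)/def2-SVP, in electronic energy, moves the barrier, counted from the reactant at its lowest located minimum, by 0.4 kcal/mol, which counts as about the same. On to the second solvent. Going from the gas phase to a conductor-like polarizable continuum model of acetonitrile at B3LYP-D3(BJ)/def2-SVP, in electronic energy, moves the barrier, counted from the reactant at its lowest located minimum, by 0.7 kcal/mol, which counts as about the same. Now its other model. Going from the gas phase to the SMD (solvation model based on density) continuum model of acetonitrile at B3LYP-D3(BJ)/def2-SVP, in electronic energy, raises the barrier, counted from the reactant at its lowest located minimum, by 1.5 kcal/mol.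

Where does the step lead? The step has a reaction energy in electronic energy between the minima at the two ends of the path at ωB97M-V/def2-TZVP//B3LYP-D3(BJ)/def2-SVP in the gas phase that comes to 5.6 kcal/mol. The step shows a reaction energy in electronic energy between the minima at the two ends of the path at B3LYP-D3(BJ)/def2-SVP in the gas phase that comes to -1.0 kcal/mol.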